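The ring where the bonds change holds five atoms at the saddle point, and the labels in `[CH:9]#[N+:7][NH-:3].N#Cc1cccc([C:6]#[CH:1])c1>>N#Cc1cccc(-[c:6]2[cH:9][n:7][nH:3][cH:1]2)c1` name them: C9, N7, N3, C1, C6. On the left of the arrow, C9 carries a triple bond to N7, and N7 is bonded to N3; N7 has the positive formal charge and N3 the negative one. In the alkyne, C6 bears the aryl ring with the cyano group and has a triple bond to the terminal C1. Two bonds form, C9-C6 and N3-C1, and the product is a five-membered ring with that aryl group on C6.

As drawn, from left to right, this step is a 1,3-dipolar cycloaddition of a nitrile imine to an alkyne.

The saddle point and the minima on both sides were optimised at B3LYP-D3(BJ)/def2-SVP; each other level here is a single point on those geometries. Open questions for my notes: how high does the saddle point stand above the two molecules, and how far does that number differ from level to level? What does the reaction energy come to at each level?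

The level is B3LYP-D3(BJ)/def2-SVP in the gas phase, the energies are given in electronic energy and a barrier is counted from the separated molecules, unless something else is named. For the climb to the saddle point, the calculation finds a barrier of 6.2 kcal/mol above the separated molecules, in electronic energy at B3LYP-D3(BJ)/def2-SVP in the gas phase. Next comes a barrier of 5.4 kcal/mol above the separated molecules, in electronic energy at PBE0-D3(BJ)/def2-SVP//B3LYP-D3(BJ)/def2-SVP in the gas phase. The same structures yield a barrier of 8.7 kcal/mol above the separated molecules, in electronic energy at ωB97X-D/def2-SVP//B3LYP-D3(BJ)/def2-SVP in the gas phase. Turning to another basis set, there is a barrier of 10.2 kcal/mol above the separated molecules, in electronic energy at B3LYP/6-31G(d)//B3LYP-D3(BJ)/def2-SVP in the gas phase. The single point after that brings a barrier of 8.4 kcal/mol above the separated molecules, in electronic energy at M06-2X/6-311+G(d,p)//B3LYP-D3(BJ)/def2-SVP in the gas phase. The last entry for the climb is a barrier of 8.9 kcal/mol above the separated molecules, in electronic energy at ωB97M-V/def2-TZVP//B3LYP-D3(BJ)/def2-SVP in the gas phase.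

Now the two ends of the step, in the same order of levels. The starting entry is a -110.2 kcal/mol reaction energy between the separate, relaxed molecules of the two sides, in electronic energy at B3LYP-D3(BJ)/def2-SVP in the gas phase. Next comes a -121.4 kcal/mol reaction energy between the separate, relaxed molecules of the two sides, in electronic energy at PBE0-D3(BJ)/def2-SVP//B3LYP-D3(BJ)/def2-SVP in the gas phase. The same structures yield a -118.9 kcal/mol reaction energy between the separate, relaxed molecules of the two sides, in electronic energy at ωB97X-D/def2-SVP//B3LYP-D3(BJ)/def2-SVP in the gas phase. With another basis set, the step has a -105.5 kcal/mol reaction energy between the separate, relaxed molecules of the two sides, in electronic energy at B3LYP/6-31G(d)//B3LYP-D3(BJ)/def2-SVP in the gas phase. The single point after that brings a -110.2 kcal/mol reaction energy between the separate, relaxed molecules of the two sides, in electronic energy at M06-2X/6-311+G(d,p)//B3LYP-D3(BJ)/def2-SVP in the gas phase. The last entry is a -111.4 kcal/mol reaction energy between the separate, relaxed molecules of the two sides, in electronic energy at ωB97M-V/def2-TZVP//B3LYP-D3(BJ)/def2-SVP in the gas phase.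

How far does each single point lie from the geometry's own level? Taking the barriers in the same order, in electronic energy in the gas phase, the change from B3LYP-D3(BJ)/def2-SVP to PBE0-D3(BJ)/def2-SVP//B3LYP-D3(BJ)/def2-SVP moves the barrier, counted from the separated molecules, by 0.8 kcal/mol: the two values count as about the same. For the next entry, in electronic energy in the gas phase, the change from B3LYP-D3(BJ)/def2-SVP to ωB97X-D/def2-SVP//B3LYP-D3(BJ)/def2-SVP raises the barrier, counted from the separated molecules, by 2.5 kcal/mol. In electronic energy in the gas phase, the change from B3LYP-D3(BJ)/def2-SVP to B3LYP/6-31G(d)//B3LYP-D3(BJ)/def2-SVP raises the barrier, counted from the separated molecules, by 4.0 kcal/mol. In electronic energy in the gas phase, the change from B3LYP-D3(BJ)/def2-SVP to M06-2X/6-311+G(d,p)//B3LYP-D3(BJ)/def2-SVP raises the barrier, counted from the separated molecules, by 2.2 kcal/mol. Finally, in electronic energy in the gas phase, the change from B3LYP-D3(BJ)/def2-SVP to ωB97M-V/def2-TZVP//B3LYP-D3(BJ)/def2-SVP raises the barrier, counted from the separated molecules, by 2.7 kcal/mol.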